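Question: for the step `[Cl:3][C:4][Cl:6].CC(C)(OC(F)(F)F)[C:1]#[CH:5]>>CC(C)(OC(F)(F)F)[C:1]1=[CH:5][C@:4]1([Cl:3])[Cl:6]`, what does each side consist of, and which bonds are new and which are gone between the labelled atoms?

As drawn, from left to right, this step is an addition of a singlet carbene to an alkyne (a cyclopropene forms).

In the alkyne, C5 is the terminal end of the triple bond and carries a hydrogen. C1, the other end, carries a carbon that bears two methyl groups and an oxygen, and that oxygen carries a trifluoromethyl group. The other reactant is dichlorocarbene, in which C4 is bonded to Cl3 and Cl6 and to nothing else. The left side therefore holds two separate molecules. The right side is one molecule, a cyclopropene that contains every atom of both. Its ring has three members, all of them carbon. C4-C5 is a new bond and C4-C1 is a new bond, which joins the carbene carbon to both ends of the alkyne. C1-C5 is drawn as a triple bond in the alkyne and as a double bond in the product: one of its three links is gone, and no other drawn bond is lost. In the product, C4 is the ring carbon that bears Cl3 and Cl6.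

Both levels are run on one set of geometries, from B3LYP-D3(BJ)/def2-SVP; by reaction energy is meant the difference between the separate, relaxed molecules of the two sides; electronic energies in the gas phase are used throughout. From B3LYP/def2-SVP to B3LYP-D3(BJ)/def2-SVP this step's reaction energy goes from -68.5 kcal/mol to -75.2 kcal/mol, a shift of -6.7 kcal/mol. Among the 239 steps counted for this class, the same change of level shifts the reaction energy by -4.7 kcal/mol in the median, by -7.8 kcal/mol to -3.3 kcal/mol in eight of ten; among those counted, this step lies inside that span. On a further step of the class, the estimate of the reaction energy at B3LYP-D3(BJ)/def2-SVP is the value at B3LYP/def2-SVP less 4.7 kcal/mol, usually to within 3.1 kcal/mol (how far the span above reaches from its median); it is the shift's spread that the margin measures: how near either level comes to the true value is another matter. This step by the rule: -68.5 kcal/mol less 4.7 kcal/mol comes to -73.2 kcal/mol; the value computed at B3LYP-D3(BJ)/def2-SVP is -75.2 kcal/mol, a gap of 2.0 kcal/mol, inside the margin.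

How often such an estimate holds was counted on some computed cases of the class; for further cases it may hold less often.

This step's reaction energy is better taken from ωB97M-V/def2-TZVP, which on the same geometries gives -69.1 kcal/mol.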